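`C/[N+:5]([CH2-:6])=[CH:7]\C#N.CO[CH:8]=[CH2:4]`

Bonds to make: C7-C4 and C6-C8, in `C/[N+:5]([CH2-:6])=[CH:7]\C#N.CO[CH:8]=[CH2:4]>>CO[C@@H:8]1[CH2:6][N:5](C)[C@@H:7](C#N)[CH2:4]1`.

As drawn, from left to right, this step is a 1,3-dipolar cycloaddition of an azomethine ylide to an alkene.

The ylide has N5 at its centre, with a formal plus charge and a methyl group. C6 is a methylene end with the formal minus charge. C7 bears one hydrogen and the cyano group, and a double bond ties it to N5. The alkene is methyl vinyl ether: C8 bears the methoxy group and one hydrogen, and C4 is the methylene end. C4-C8 drops to a single bond. The carbon-nitrogen double bond of the ylide becomes a single bond as well, and no formal charge remains on the product. The product is a five-membered ring of N5, C7, C4, C8 and C6, with the methyl group on N5. In that ring C4 links the carbon with the cyano group to the carbon with the methoxy group, and both of these carbons are stereocentres as drawn. The transition state of this step is exo, with methoxy as the reference group.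

The level is B3LYP-D3(BJ)/def2-SVP throughout, and the kind of energy is electronic; a solvent model enters by single points alone, on the geometries optimised in the gas phase; the zero of every barrier is the separated molecules. This step's barrier stands at 3.7 kcal/mol in the gas phase and at 5.2 kcal/mol in a conductor-like polarizable continuum model of toluene: the change of medium shifts the barrier by +1.5 kcal/mol. Taking the 112 counted steps of the class together, the same change of medium shifts the barrier by +1.3 kcal/mol in the median, and by +1.0 kcal/mol to +1.9 kcal/mol in eight of ten; this step, itself counted, lies within that span. As for a further step of this class, its barrier in the gas phase plus 1.3 kcal/mol stands for the one in the conductor-like model of toluene, the margin being 0.6 kcal/mol (so far does the span reach from its median); the margin is on the shift alone, not on how true the continuum model is. On the present step 3.7 kcal/mol plus 1.3 kcal/mol comes out at 5.0 kcal/mol, beside 5.2 kcal/mol computed in the conductor-like model of toluene, so that 0.2 kcal/mol lies between the two, inside the margin; without the 1.3 kcal/mol of the rule the gap is 1.5 kcal/mol.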